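The bonds to be made in `COC(=O)[C:7]#[N+:4][S-:9].c1coc([C:6]2=[CH:8]CCC2)c1>>COC(=O)[C:7]1=[N:4][S:9][C@@H:8]2CCC[C@:6]12c1ccco1` are C7-C6 and S9-C8, and the bonds that change order are C7-N4, which drops from a triple to a double bond, and C6-C8, which drops to a single bond. The step drawn here, read from left to right, is a 1,3-dipolar cycloaddition of a nitrile sulfide to an alkene. The nitrile sulfide `COC(=O)[C:7]#[N+:4][S-:9]` is an open chain of three heavy atoms, C7, N4 and S9, drawn with a formal positive charge on N4 and a formal negative charge on S9. C7 bears the ester group, a methyl ester joined to C7 through its carbonyl carbon. N4 carries no substituent of its own, and S9 is the terminal atom of the chain, bonded to N4 alone. The alkene `c1coc([C:6]2=[CH:8]CCC2)c1` is a cyclopentene whose double bond runs between C6 and C8. C6 bears a furan ring, attached through the furan carbon next to the ring oxygen, and is also bonded to a methylene group of the cyclopentene. C8 carries one hydrogen and is bonded to a methylene group at the other side of the double bond.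

The carbon end of the chain, C7, joins C6, and the sulfur end, S9, joins C8, so the two ends of the chain add across the alkene and a ring closes through C7, N4, S9, C8 and C6. The product is `COC(=O)[C:7]1=[N:4][S:9][C@@H:8]2CCC[C@:6]12c1ccco1`, in which a five-membered ring holding sulfur and nitrogen is fused to the five-membered carbocycle. Its drawing has no formal charges. The nitrogen-sulfur bond is drawn single on both sides of the arrow. C7 now has a double bond to N4, a single bond to C6 and the ester group. C6 has become a quaternary carbon, bonded to C7, C8, a methylene group and the furan ring, so the ester group and the furan ring stand on neighbouring atoms of the new ring. C8 keeps its hydrogen and now holds S9. The drawn product assigns a configuration at C6 and at C8, the two atoms of the ring fusion.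

Energies are electronic, at B3LYP-D3(BJ)/def2-SVP in the gas phase, counted from the complex of the two partners; how far a bond has come means the share made of its change in Wiberg bond order between the path's two ends. The barrier comes to 14.3 kcal/mol, the reaction energy to -33.4 kcal/mol. The saddle point has C7-C6 at 2.25 Å (bond order 0.27) and S9-C8 at 2.67 Å (bond order 0.30). At the saddle point the two forming bonds have come 30% of their way on the mean; its class, 410 steps computed alike, has a median of 27%, with eight of ten from 22% to 32%: this step lies inside that span. Of these steps the half with a reaction energy of -33.6 kcal/mol or under has its saddle points at a median of 26%, the other half at 29%: in this class the bonds have come less far at the saddle points of the more downhill steps; this step is of the less downhill half. Three classes, computed alike and ordered by their median reaction energies, each with that median and, behind it, the median of how far the bonds have come at its saddle points: this step's own class, 410 steps: -33.6 kcal/mol, 27%; 36 steps of the kind a transfer of two hydrogens from an amine borane to an imine: -19.1 kcal/mol, 38%; 382 steps of the kind an azide-tetrazole ring closure: +0.9 kcal/mol, 36%. Within 5 points of the median of this step's class: there lie eight of ten or more of its steps, and so much a next step of the class has to allow for; less far the more downhill that next step is. With the geometries unchanged, a better level, ωB97M-V/def2-TZVP, gives this step a reaction energy of -46.5 kcal/mol. At ωB97M-V/def2-TZVP the median reaction energy for this step's class would be about -44 kcal/mol in place of -33.6 kcal/mol. At ωB97M-V/def2-TZVP the median reaction energy for the azide-tetrazole ring closure would be about -5 kcal/mol in place of +0.9 kcal/mol, so over half of the steps counted for it are downhill, not uphill.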